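The nitroso compound `CC[N:8]=[O:4]` carries an ethyl group on N8, and O4 is doubly bonded to that same nitrogen. The amine `C[CH2:1][CH:7](C)[NH2:3]` has its amino group on C7, with N3 as the nitrogen and H3 as one of its two hydrogens. C7 also bears a methyl group, one hydrogen and C1, and C1 is the methylene of an ethyl group. The reaction as drawn is `CC[N:8]=[O:4].C[CH2:1][CH:7](C)[NH2:3]>>[H]/[N:3]=[CH:7]\C.CC[NH+:8]([O-:4])[CH2:1]C`.

Read from left to right, the ethyl group on C7 leaves for N8, and H3 leaves N3 for the same nitrogen. C1 keeps its methyl group throughout, and the ethyl group already on N8 stays in place. In the products, C7 and N3 make up an imine with the methyl group still on C7 and one hydrogen on N3. N8 now carries two ethyl groups, the former H3 and O4, with a positive formal charge on N8 and a negative one on O4. Two bonds form, C1-N8 and H3-N8, and two break, N3-H3 and C7-C1. As drawn, N8-O4 drops to a single bond and C7-N3 rises to a double bond. The atoms N8, C1, C7, N3 and H3 close a ring of five at the transition state, and N8-O4 lies outside that ring.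

From the structures alone, one would expect a carbon migration of this kind to be costly. The forecaster pictured the step as a retro-ene-like fragmentation in which a carbon migrates in place of a hydrogen. The forecaster reasoned that the carbon-carbon single bond would have to be stretched far before C1 could begin to bond to N8. It reasoned that the migrating carbon would pass through a poorly bonded and nearly radical-like state. The forecaster assumed that N8 would be only a moderate acceptor for the incoming carbon. The forecaster judged that the alkyl groups on C7 and C1 could not offset the cost of cleaving that bond. The forecaster argued that the charge pair on N8 and O4 would make the reaction strongly uphill. It concluded that so uphill a rearrangement would have a late transition state. The forecaster pictured that state with C7-C1 largely broken and C1-N8 still long and only partly made. The breaking of C7-C1 should therefore lead, and the forming of C1-N8 should lag. The forecaster expected a single stage through one transition state, with no intermediate along the way.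

Turning to the calculation, the level is B3LYP-D3(BJ)/def2-SVP in the gas phase and the energies are given in electronic energy, unless something else is named; a barrier is counted from the complex of the two partners. By bond order is meant the Wiberg bond order in the IAO basis. Four distances are the ones to watch along the path: C1 to C7 and to N8, and H3 to N3 and to N8. At 1% of the stretch of the path in which the bonds change the electronic energy at B3LYP-D3(BJ)/def2-SVP in the gas phase is 43.4 kcal/mol above the complex of the two partners, with H3-N8 at 1.93 Å (bond order 0.06), C1-N8 at 2.73 Å (0.02), N3-H3 at 1.02 Å (0.86), C7-C1 at 1.82 Å (0.88).

Where on this stretch does the saddle point lie? The transition state comes at 49% of the stretch of the path in which the bonds change. What do the same four distances look like there? At 49% of the stretch of the path in which the bonds change the electronic energy at B3LYP-D3(BJ)/def2-SVP in the gas phase is 69.1 kcal/mol above the complex of the two partners, with H3-N8 at 1.52 Å (bond order 0.26), C1-N8 at 2.34 Å (0.34), N3-H3 at 1.12 Å (0.64), C7-C1 at 2.45 Å (0.31).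

The height of this crest is the next thing to weigh. The calculation arrives at a barrier in electronic energy above the complex of the two partners at B3LYP-D3(BJ)/def2-SVP in the gas phase that comes to 69.1 kcal/mol. Beside it stands a barrier in electronic energy above the complex of the two partners at ωB97M-V/def2-TZVP//B3LYP-D3(BJ)/def2-SVP in the gas phase that comes to 83.0 kcal/mol. The blind forecast of 52.0 kcal/mol for the barrier in electronic energy above the complex of the two partners at B3LYP-D3(BJ)/def2-SVP in the gas phase was 17.1 kcal/mol too low. As to the character of the saddle point, the blind forecast that the transition state would be late does not hold: judged by how far the bond changes have come, the transition state is central. C7-C1 is further along than C1-N8 at the transition state.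

In what sequence do the bonds change? C7-C1 is half changed at 38% of the stretch of the path in which the bonds change, and C1-N8 is half changed at 58% of that stretch. For the two bonds at C1, the blind forecast that C7-C1 would change before C1-N8 along the path holds: along the path C1-N8 lags behind C7-C1. The transferred hydrogen is a separate matter. N3-H3 is half changed at 54% of the stretch of the path in which the bonds change, and H3-N8 is half changed at 54% of that stretch. For this pair, along the path N3-H3 and H3-N8 change together. The blind forecast that the path would run in one stage holds: along the path the bonds change in one stage.

Beyond the crest, the hydrogen and the migrating carbon are worth reading again. At 75% of the stretch of the path in which the bonds change the electronic energy at B3LYP-D3(BJ)/def2-SVP in the gas phase is 48.4 kcal/mol above the complex of the two partners, with H3-N8 at 1.04 Å (bond order 0.75), C1-N8 at 2.10 Å (0.58), N3-H3 at 1.64 Å (0.14), C7-C1 at 2.66 Å (0.04). At 75% of that stretch the path is not yet at its end: the energy there lies 42.4 kcal/mol above the minimum at the product end of the path. The calculation gives a reaction energy in electronic energy between the minima at the two ends of the path at B3LYP-D3(BJ)/def2-SVP in the gas phase that comes to 6.0 kcal/mol.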